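`c1cncc(/[CH:9]=[CH:8]/[CH2:2][B:1]2OCCO2)c1`

Make B1-C9, break B1-C2: that is the task in `c1cncc(/[CH:9]=[CH:8]/[CH2:2][B:1]2OCCO2)c1>>c1cncc([C@@H:9]([CH:8]=[CH2:2])[B:1]2OCCO2)c1`. Read the two sides with me. On the left, boron stands on C2, the methylene end of the chain, and C9 carries the pyridine ring. On the right, boron stands on C9, which also holds the pyridine ring and a hydrogen, and C2 is now the methylene end of a terminal alkene. C2-C8 rises to a double bond, and C8-C9 drops to a single bond. The ring with the two oxygens has five atoms as drawn, the pyridine ring has six, and both come through the drawing intact.

As drawn, from left to right, this step is a 1,3-borotropic shift of an allylboron compound.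

What do you want to know about it? How high is the barrier? Counted from where? What happens to that number if you keep the geometries and change the level? And where does the step end up? Remember that one saddle point can carry several barriers, all of them correct, and each one needs its zero and its level.

Before you quote any energy, settle the convention: the level is ωB97M-V/def2-TZVP//B3LYP-D3(BJ)/def2-SVP in the gas phase and the energies are given in electronic energy, unless something else is named; a barrier is counted from the reactant at its lowest located minimum. Now the height. For this step the calculation gives a 40.5 kcal/mol barrier in electronic energy above the reactant at its lowest located minimum at ωB97M-V/def2-TZVP//B3LYP-D3(BJ)/def2-SVP in the gas phase.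

From where do you count? Here one molecule rearranges by itself, with one reactant to start from. The minimum at the reactant end of the path is a starting point of its own, and from it you get a 40.5 kcal/mol barrier in electronic energy above the minimum at the reactant end of the path at ωB97M-V/def2-TZVP//B3LYP-D3(BJ)/def2-SVP in the gas phase.

Next, the level. What does the same saddle point give when you leave every geometry alone? With the saddle point and the minima on both sides kept as optimised at B3LYP-D3(BJ)/def2-SVP, the barrier in electronic energy above the reactant at its lowest located minimum in the gas phase comes to 42.0 kcal/mol at B3LYP-D3(BJ)/def2-SVP, 43.1 kcal/mol at B3LYP-D3(BJ)/6-31G(d), 41.5 kcal/mol at ωB97X-D/6-311+G(d,p) and 40.5 kcal/mol at ωB97M-V/def2-TZVP. Now set two of these beside the level that produced the geometries. Take one comparison: in electronic energy in the gas phase, the change from B3LYP-D3(BJ)/def2-SVP to B3LYP-D3(BJ)/6-31G(d)//B3LYP-D3(BJ)/def2-SVP raises the barrier, counted from the reactant at its lowest located minimum, by 1.1 kcal/mol. Take the other: in electronic energy in the gas phase, the change from B3LYP-D3(BJ)/def2-SVP to ωB97X-D/6-311+G(d,p)//B3LYP-D3(BJ)/def2-SVP moves the barrier, counted from the reactant at its lowest located minimum, by 0.5 kcal/mol, which counts as about the same.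

Where does the step lead? The path ends at `C=C[C@@H](B1OCCO1)c1cccnc1`. The step shows a reaction energy of 6.0 kcal/mol in electronic energy between the minima at the two ends of the path at B3LYP-D3(BJ)/def2-SVP in the gas phase. The calculation also has a reaction energy of 4.4 kcal/mol in electronic energy between the minima at the two ends of the path at ωB97M-V/def2-TZVP//B3LYP-D3(BJ)/def2-SVP in the gas phase.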